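`CCC(=O)C[CH2:2][N+:9]#[C-:4]`

The reacting atoms sit at one end of an open chain: C2 is a methylene carbon bonded to a second methylene group, and beyond that stands the ketone carbonyl with its ethyl group, as the reaction shows: `CCC(=O)C[CH2:2][N+:9]#[C-:4]>>CCC(=O)C[CH2:2][C:4]#[N:9]`.

As drawn, from left to right, this step is a rearrangement of an isocyanide to a nitrile.

On the left the molecule is an open-chain ketone whose C2 bears the isocyano group, in which N9 is the atom bonded to C2 and C4 is the terminal carbon, joined to N9 by a triple bond. As drawn, N9 carries a formal positive charge and C4 a formal negative charge. On the right the molecule is an open-chain ketone with a cyano group on C2, and neither C4 nor N9 carries a formal charge. The C2-C4 bond is new on the product side, and the C2-N9 bond is gone. C4 now stands between C2 and N9, and N9 is the end of the chain.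

Each reaction energy is taken between the reactant and the product, each at its lowest located minimum; the energies are electronic, in the gas phase; only the level of the energy changes: the geometries are those of B3LYP-D3(BJ)/def2-SVP. This step's reaction energy reads -20.3 kcal/mol at B3LYP-D3(BJ)/def2-SVP and -20.8 kcal/mol at ωB97M-V/def2-TZVP: the reaction energy shifts by -0.5 kcal/mol. Within the class, over 192 counted steps, the shift has its median at -0.5 kcal/mol; -0.6 kcal/mol to -0.3 kcal/mol holds eight of ten; among those counted, this step lies inside that span. On a further step of the class, the class's rule gives its reaction energy at ωB97M-V/def2-TZVP as the one at B3LYP-D3(BJ)/def2-SVP less 0.5 kcal/mol, allowing 0.2 kcal/mol, that span's farthest reach from its median; that margin is on the change of level alone. On this step -20.3 kcal/mol less 0.5 kcal/mol gives -20.8 kcal/mol, which is the value computed at ωB97M-V/def2-TZVP to the tenth.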